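How high a barrier stands between the open chain on the left and the ring on the right? The step as drawn is `CC(C)[C:1]#[N+:7][CH-:3][C:2](C(F)(F)F)=[O:5]>>CC(C)[c:1]1[n:7][cH:3][c:2](C(F)(F)F)[o:5]1`. The step drawn here, read from left to right, is a ring closure of a C-acyl nitrile ylide to an oxazole.

Start with the left side. C1 carries the isopropyl group and is joined by a triple bond to N7, which bears the plus charge. N7 is joined to C3, which carries the minus charge and one hydrogen. C3 is joined to C2, and C2 bears the trifluoromethyl group and a double bond to O5. The right side has a five-membered ring made of C1, N7, C3, C2 and O5. One new bond is drawn: C1-O5 forms and closes the ring. The rest of the work lies in the bonds already there. C2-O5 drops to a single bond, C3-C2 rises to a double bond, and C1-N7 drops to a double bond.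

Several questions are open, and for the numbers ahead, by bond order is meant the Wiberg bond order in the IAO basis, by charge the IAO charge, at B3LYP-D3(BJ)/def2-SVP. How close have C1 and O5 come at the top of the path? The optimised structure has C1-O5 measuring 2.63 Å at the transition state, against C1-O5 measuring 1.36 Å at the product end of the path. How far has the new bond come by then? C1-O5 stands at 5% of its change in bond order at the transition state, with a C1-O5 bond order of 0.14. And the three neighbouring bonds? The same structure carries a C1-N7 bond order of 2.34, a C2-O5 bond order of 1.60 and a C3-C2 bond order of 1.29.

Which charges do the two ends of the new bond carry? Starting from the reactant, the path has 0.13 e on C1 at the reactant end of the path beside -0.46 e on O5. The saddle point then carries 0.21 e on C1 at the transition state beside -0.50 e on O5.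

Where between the two ends of the path does this structure lie? The saddle point is early.

Now the height of the climb. From here on, energies are given in free energy (low modes after Grimme, 1 M) at ωB97M-V/def2-TZVP//B3LYP-D3(BJ)/def2-SVP in the gas phase and a barrier is counted from the reactant at its lowest located minimum, unless something else is named. With the saddle point and the minima on both sides kept as optimised at B3LYP-D3(BJ)/def2-SVP, the barrier in free energy (low modes after Grimme, 1 M) above the reactant at its lowest located minimum in the gas phase comes to 1.3 kcal/mol at B3LYP-D3(BJ)/def2-SVP, 0.3 kcal/mol at M06-2X/6-311+G(d,p), 0.9 kcal/mol at PBE0-D3(BJ)/def2-TZVP, 0.5 kcal/mol at ωB97X-D/def2-TZVP and -0.5 kcal/mol at ωB97M-V/def2-TZVP.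

Does a solvent around the molecule shift that climb? The barrier, counted from the reactant at its lowest located minimum, moves by 0.5 kcal/mol on the way from the gas phase into the SMD (solvation model based on density) continuum model of acetonitrile, at B3LYP-D3(BJ)/def2-SVP, in electronic energy: the two values count as about the same. The barrier, counted from the reactant at its lowest located minimum, moves by 0.6 kcal/mol on the way from the gas phase into the SMD (solvation model based on density) continuum model of toluene, at B3LYP-D3(BJ)/def2-SVP, in electronic energy: the two values count as about the same.

And where does the step end? Beyond the saddle point lies the ring, with a reaction energy of -42.9 kcal/mol between the reactant and the product, each at its lowest located minimum, in free energy (low modes after Grimme, 1 M) at ωB97M-V/def2-TZVP//B3LYP-D3(BJ)/def2-SVP in the gas phase.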